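`C[CH:5]=[O:1].C[CH2:6][CH:8]=O`

Two bonds have to be made and one has to be broken: C6-C5 forms, C8-O1 forms, and C6-C8 breaks. The reactants are `C[CH:5]=[O:1]` and `C[CH2:6][CH:8]=O`, and the product is `C[CH:5]([O:1][CH:8]=O)[CH2:6]C`. In the first reactant C5 is an aldehyde carbon that bears a methyl group and is doubly bonded to O1. In the second, C6 is a methylene carbon that bears a methyl group, and C8 is the formyl carbon next to it. In the product C5 is bonded to C6 and to O1, and O1 is bonded to C8, which keeps its own carbonyl oxygen and its hydrogen. The ethyl group thus stands on C5 and the formyl group on O1, and the C5-O1 bond drops to a single bond. The four reacting atoms C5, O1, C8 and C6 form a ring of four atoms at the transition state.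

How long are the three forming and breaking bonds in that ring? The calculation gives lengths of 2.16 Å for C6-C5 and 1.73 Å for C8-O1 and 2.00 Å for C6-C8 at the transition state. How far has each bond changed at these distances? For the quantities that answer this, bond orders are Wiberg bond orders in the IAO basis and charges are IAO charges, at B3LYP-D3(BJ)/def2-SVP on the data set's geometries. On the two new bonds, C6-C5 stands at 35% of its change in bond order at the transition state, and C8-O1 stands at 42% of its change in bond order. On the bond between the methylene carbon and the formyl carbon, C6-C8 stands at 56% of its change in bond order. The fourth side of the ring is the carbonyl bond. For it the calculation gives a C5-O1 bond order of 1.25. Which side does this picture look like? By the calculated bond orders, on average the three forming and breaking bonds stand at 45% of their change in bond order, and the saddle point is central. How is the charge spread over the ring? The calculation puts a charge of -0.35 e on C6 at the transition state and a charge of 0.34 e on C8. On the other two ring atoms it gives a charge of -0.45 e on O1 and a charge of 0.25 e on C5.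

What remains is the height of this four-membered saddle point and the energy of the two sides. For the energies, the level is B3LYP-D3/TZVP in the gas phase and the energies are given in electronic energy, unless something else is named; a barrier is counted from the separate reactants, each as the data set optimised it on its own. The RGD1 data set reports no path followed from this saddle point at a DFT level; it assigned the saddle point to this reaction with a trained classifier; the energies, at B3LYP-D3/TZVP, are the set's own, and the bond orders and charges are ours, at B3LYP-D3(BJ)/def2-SVP on the set's geometries. For the forward direction the calculation gives a barrier in electronic energy at B3LYP-D3/TZVP in the gas phase (above the separate reactants, each as the data set optimised it on its own) that comes to 66.0 kcal/mol. For the two sides it gives a -23.5 kcal/mol reaction energy in electronic energy at B3LYP-D3/TZVP in the gas phase (between the molecules of the two sides, each as the data set optimised it on its own). For the way back from the formate ester the calculation gives a reverse barrier of 89.5 kcal/mol in electronic energy at B3LYP-D3/TZVP in the gas phase (above the product as the data set optimised it on its own).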